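Start with what is drawn. Both reactions use the peroxy acid `[O:3]=[C:4]([O:8][OH:9])c1cccc([N+](=O)[O-])c1`, and O9 is its outer peroxide oxygen, carrying H9. O8 is the inner peroxide oxygen, and O3 is the carbonyl oxygen on C4. In the hydrogen member the alkene is `[CH2:5]=[CH2:2]`, with nothing but hydrogens on C2 and C5. In the acetoxy member the alkene is `[CH2:5]=[CH:2]OC(C)=O`, and the acetoxy group stands directly on C2, an atom that gains a bond to O9. The hydrogen member as drawn is `[CH2:5]=[CH2:2].O=[N+]([O-])c1cccc([C:4](=[O:3])[O:8][OH:9])c1>>[CH2:5]1[CH2:2][O:9]1.O=[N+]([O-])c1cccc([C:4]([OH:3])=[O:8])c1`. C5-O9 and C2-O9 form and a three-membered ring closes. O9-O8 and O9-H9 break, and H9-O3 forms.

From the structures alone, the forecaster reasoned that the peroxy acid would be the electrophile. It reasoned that anything raising the filled orbital of the alkene would speed the step. The forecaster thought that the oxygen on C2 would withdraw electron density through the sigma framework. It argued that the lone pair of that oxygen would still feed the double bond. The forecaster expected the acetoxy member to have the lower barrier. It expected the ester carbonyl to temper the size of that gap.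

Throughout, the level is ωB97M-V/def2-TZVP//B3LYP-D3(BJ)/def2-SVP in the gas phase, the energies are given in electronic energy and a barrier is counted from the separated molecules, unless something else is named. On the direction of the change, the blind forecast that the acetoxy member would have the lower barrier holds: the barrier in electronic energy above the separated molecules at ωB97M-V/def2-TZVP//B3LYP-D3(BJ)/def2-SVP in the gas phase for the acetoxy member, 20.9 kcal/mol, is lower than that for the hydrogen member, 23.3 kcal/mol. The blind forecast of 2.0 kcal/mol for the gap by which the acetoxy member would lie below the other, both barriers taken in electronic energy above the separated molecules at ωB97M-V/def2-TZVP//B3LYP-D3(BJ)/def2-SVP in the gas phase, came out 0.4 kcal/mol too small, which counts as a hit. In the calculation, the barrier in electronic energy above the separated molecules at ωB97M-V/def2-TZVP//B3LYP-D3(BJ)/def2-SVP in the gas phase of the acetoxy member lies 2.4 kcal/mol below that of the hydrogen member.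

Now the transition states themselves. By bond order is meant the Wiberg bond order in the IAO basis, by charge the IAO charge, at B3LYP-D3(BJ)/def2-SVP. The transition state is early in both members. The acetoxy group stands on C2. The next bond to ask about is C2-O9. The optimised structures show that the share of its change in bond order that C2-O9 has made at the transition state of the acetoxy member, 22%, is smaller than that at the transition state of the hydrogen member, 35%. In the hydrogen member, C5-O9 and C2-O9 are about equally far along at the transition state of the hydrogen member. For the acetoxy member, at the transition state of the acetoxy member, O9-O8 is further along than C2-O9. The two members are about the same in the share of its change in bond order that C5-O9 has made, the share of its change in bond order that O9-O8 has made, the charge on H9 and the charge on O8, all at the transition state.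

Then the hydrogen, which leaves O9 for O3. On the bond being given up, the share of its change in bond order that O9-H9 has made at the transition state of the acetoxy member, 6%, is smaller than that at the transition state of the hydrogen member, 12%. On the bond being made, the share of its change in bond order that H9-O3 has made at the transition state of the acetoxy member, 8%, is smaller than that at the transition state of the hydrogen member, 17%. Within the acetoxy member, H9-O3 and O9-H9 are about equally far along at the transition state of the acetoxy member.

Where the step ends, the calculation finds that the reaction energy in electronic energy between the separate, relaxed molecules of the two sides at ωB97M-V/def2-TZVP//B3LYP-D3(BJ)/def2-SVP in the gas phase for the hydrogen member, -49.5 kcal/mol, is higher than that for the acetoxy member, -52.0 kcal/mol.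

Now the two alkene carbons. At the carbon bearing the group, the charge on C2 at the transition state of the hydrogen member, -0.17 e, is more negative than that at the transition state of the acetoxy member, 0.15 e. At the methylene end, the charge on C5 at the transition state of the hydrogen member, -0.17 e, is more positive than that at the transition state of the acetoxy member, -0.22 e. Does the barrier go along with the charge on C5 in this pair?

In this pair the lower barrier in electronic energy above the separated molecules at ωB97M-V/def2-TZVP//B3LYP-D3(BJ)/def2-SVP in the gas phase goes with the more negative charge on C5 at the transition state.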